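A: Read the two reactants as drawn: `[H]/N=[C:1](/C)[CH:2](C)[C:6](C)=[O:9]` and `[H]/N=[C:1](/C)[CH:2](C)[C:6](O)=[O:9]`. In both, C2 carries a methyl group and sits between the imine carbon C1 and the carbonyl carbon C6. C1 bears the imine nitrogen and a methyl group.

B: And the one change?

A: The group on C6, methyl in one member and hydroxy in the other. C6 itself keeps all its neighbours. It stands next to C2 and O9, the two atoms that exchange C1.

B: Spell out the bonds.

A: C2-C1 breaks and C1-O9 forms. C6-O9 drops to a single bond and C2-C6 rises to a double bond. The reacting atoms C1, C2, C6 and O9 form a ring of four atoms at the transition state. The products are `[H]/N=C(/C)O/C(C)=C\C` and `[H]/N=C(/C)O/C(O)=C\C`.

B: What would one expect from the structures alone?

A: The forecaster reasoned that the hydroxy group stabilises the acid carbonyl by donation into it. It reasoned that this stabilisation would be given up in the product, where two oxygen groups sit on one alkene carbon. The ketone product should therefore lie less far above its reactant. The forecaster assumed that the transition state would share product character. It argued as well that a ketone carbonyl would take up negative character on C2 better than an acid carbonyl would. The forecaster judged the greater nucleophilicity of the acid oxygen to be the weaker factor. It expected the methyl member to have the lower barrier, by a gap of some kilocalories per mole.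

B: Conventions, please.

A: For the energies, what follows is electronic energy at B3LYP-D3/TZVP in the gas phase wherever nothing else is named, with each barrier counted from the reactant as the data set optimised it on its own. The energies are the RGD1 data set's own, at B3LYP-D3/TZVP; the set assigned each saddle point to its reaction with a trained classifier and reports no path followed from any of them at a DFT level; bond orders and charges are ours, at B3LYP-D3(BJ)/def2-SVP on the data set's geometries.

B: Which member, then?

A: The blind forecast that the methyl member would have the lower barrier holds: the barrier in electronic energy at B3LYP-D3/TZVP in the gas phase (above the reactant as the data set optimised it on its own) for the hydroxy member, 73.0 kcal/mol, is higher than that for the methyl member, 71.3 kcal/mol.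

B: And the size of the gap?

A: On that, the blind forecast of 4.0 kcal/mol for the gap by which the methyl member would lie below the other, both barriers taken in electronic energy at B3LYP-D3/TZVP in the gas phase (above the reactant as the data set optimised it on its own), came out 2.3 kcal/mol too large. From one member to the other, the barrier in electronic energy at B3LYP-D3/TZVP in the gas phase (above the reactant as the data set optimised it on its own) of the hydroxy member lies 1.7 kcal/mol above that of the methyl member.

B: Now the saddle points. How are bonds judged there?

A: For this, the bond orders are of Wiberg's kind, in the IAO basis, at B3LYP-D3(BJ)/def2-SVP on the data set's geometries. The breaking bond touches C2, the neighbour of C6. In the computed picture, at the transition state of the methyl member, C1-O9 is less advanced than C2-C1, and at the transition state of the hydroxy member, C2-C1 is further along than C1-O9.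

B: Do the shares differ between the members?

A: Set side by side, the two members are about the same in the mean share of their change in bond order that the two forming and breaking bonds have made, the share of its change in bond order that C1-O9 has made and the share of its change in bond order that C2-C1 has made, all at the transition state. As for position, the transition state is central in both members.

B: How evenly do the four bonds change?

A: Here the calculation finds that the synchronicity at the transition state of the hydroxy member, 0.32, is smaller than that at the transition state of the methyl member, 0.39.

B: And the product side?

A: For the two products, the reaction energy in electronic energy at B3LYP-D3/TZVP in the gas phase (between the molecules of the two sides, each as the data set optimised it on its own) for the hydroxy member, 25.9 kcal/mol, is higher than that for the methyl member, 9.8 kcal/mol.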